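The forecaster could see the structures and the list of bonds that change. It could see no energy and no distance. The step in front of it was this one: `OC1=C(C(c2c(C1=O)cccc2)=O)C/[CH:1]=[N:6]/c1ccc(F)cc1.[C:5]([C@H]1[N:7](CCC1)/[CH:8]=[CH:4]/C)([OH:10])=O>>O=C1c2c(C(=O)C(O)=C1C[C@H:1]([NH:6]c1ccc(cc1)F)[C@H:4](/[CH:8]=[N+:7]1/CCC[C@H]1[C:5]([O-:10])=O)C)cccc2`

What happens here is an addition of a proline enamine to an imine.

The drawing gives a fair amount. In the substrate, C1 is the imine carbon, doubly bonded to N6, and N6 carries the para-fluorophenyl ring. A methylene group links C1 to a hydroxynaphthoquinone. In the propanal proline enamine, C4 bears a methyl group and is doubly bonded to C8, and C8 is bonded to N7 of the proline ring. H10 sits on O10 of the carboxylic acid group. Two bonds form, C1-C4 and N6-H10, and one breaks, H10-O10. In the drawn product C8-C4 has dropped to a single bond, N7-C8 has risen to a double bond and C1-N6 has dropped to a single bond. N7 carries a formal positive charge there, and O10 a formal negative one.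

The forecaster pictured a cyclic arrangement holding the acid, the imine nitrogen and the enamine together. It reasoned that N7 would push electron density strongly into C4. The forecaster judged that bringing the two carbons together and separating charge would cost energy. It expected acid assistance to offset much of that cost. From this the forecaster inferred a figure for the barrier. It expected a transition state early to intermediate in carbon-carbon bond formation, and it guessed a C1-C4 length to suit. The forecaster reasoned that N6 would be much more basic than the carboxylate once charge built on it. It expected H10 to be close to shared between oxygen and nitrogen, with H10-O10 stretched to match.

The source of coordinates and energies is a neural network potential named OrbMol v2.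

The measure is gas-phase electronic energy, from the complex of both partners, unless said otherwise.

For this step the computation shows a barrier that comes to 17.0 kcal/mol. The blind guess of 11.0 kcal/mol for the barrier turned out 6.0 kcal/mol too low. The step also carries a reaction energy of -1.0 kcal/mol between the two end minima. One starting conformer underlies the barrier.

The new carbon-carbon contact comes next. The optimised product has a C1-C4 separation of 1.57 Å at the product end of the path. The saddle point shows C1-C4 at 2.29 Å at the transition state. The guess of 2.05 Å for C1-C4 ended up 0.24 Å too short.

The bond orders are of Wiberg's kind, by GFN2-xTB. Around the enamine unit, the saddle point has C1-C4 with a bond order of 0.28 in the transition state, with C8-C4 with a bond order of 1.46 and N7-C8 with a bond order of 1.36. In the same structure, the imine and carboxyl units show C1-N6 with a bond order of 1.44 and O10-C5 with a bond order of 1.45.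

The proton is the remaining question. The computed product contains N6-H10 measuring 1.02 Å in the path's last minimum. At the transition state the two bonds to H10 appear as N6-H10 with a bond order of 0.81 at the transition state and H10-O10 with a bond order of 0.08. The reactant side has H10-O10 of length 1.00 Å at the reactant end. The geometry of the saddle point contains N6-H10 measuring 1.05 Å at the saddle point, beside an H10-O10 distance of 1.69 Å in the transition structure. The guess of 1.20 Å for H10-O10 lay 0.49 Å too short. The potential stands in for ωB97M-V/def2-TZVPD. The energy of the saddle point was lowered by three tenths of a kcal/mol, a correction fitted to DFT on like steps.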